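Study notes, forecast first and calculation second. The forecaster could see the structures, the bonds that change, the level, the medium and what was asked, and it could see no number of the calculation.

The reaction as drawn: `[CH3:6][OH:3].FC(F)(F)[C:5](C1CC1)=[O:1]>>[CH2:6]=[O:3].FC(F)(F)[C@H:5](C1CC1)[OH:1]`. As drawn, from left to right, this step is an uncatalysed transfer of two hydrogens from an alcohol to a carbonyl group. Partner A is `[CH3:6][OH:3]`, which bears C6, O3, H6 and H3, and partner B is `[O:1]=[C:5](C1CC1)C(F)(F)F`, which bears O1 and C5.

Reading the drawing: C5 carries O1, the trifluoromethyl group and the cyclopropyl group. C6 carries O3 and H6, and O3 carries H3. H6-C5 and H3-O1 form, while H6-C6 and O3-H3 break. C6-O3 rises to a double bond and C5-O1 drops to a single bond.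

The forecaster reasoned that the trifluoromethyl group would make C5 unusually electrophilic. It thought the cyclopropyl group would leave the approach unhindered. The forecaster judged partner A to be the poorest possible hydride donor. The rigid bimolecular arrangement should add an entropic cost to the free-energy barrier. The forecaster concluded that the barrier would lie below that of an unactivated ketone, and it guessed a figure for it. It pictured H6 about midway between C6 and C5, and it guessed a length for H6-C5 at the saddle point. It expected O3-H3 to be stretched but unbroken, and it guessed a length for that bond too. The forecaster thought the moving H6 would dominate the position. The forecaster concluded that the transition state would be central.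

Now the calculation. The level is B3LYP-D3(BJ)/def2-TZVP//B3LYP-D3(BJ)/def2-SVP in the gas phase and the energies are given in free energy (harmonic, 1 atm), unless something else is named; a barrier is counted from the separated molecules. The path has a single stage. For the balance between the two sides there is a 6.1 kcal/mol reaction energy in free energy (harmonic, 1 atm) between the separate, relaxed molecules of the two sides at B3LYP-D3(BJ)/def2-TZVP//B3LYP-D3(BJ)/def2-SVP in the gas phase.

The climb comes in two figures, and I want both on record. The first figure is a barrier in electronic energy above the separated molecules at B3LYP-D3(BJ)/def2-SVP in the gas phase that comes to 20.3 kcal/mol. The second figure is a barrier in free energy (harmonic, 1 atm) above the separated molecules at B3LYP-D3(BJ)/def2-TZVP//B3LYP-D3(BJ)/def2-SVP in the gas phase that comes to 36.6 kcal/mol. The blind forecast of 39.0 kcal/mol for the barrier in free energy (harmonic, 1 atm) above the separated molecules at B3LYP-D3(BJ)/def2-TZVP//B3LYP-D3(BJ)/def2-SVP in the gas phase lies 2.4 kcal/mol over the calculated value.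

What does reaching the saddle point cost each partner? The electronic distortion energy of partner B at B3LYP-D3(BJ)/def2-SVP in the gas phase, 16.6 kcal/mol, is smaller than that of partner A, 48.0 kcal/mol. Set against that cost is an electronic interaction energy of -44.4 kcal/mol between the two distorted partners at the transition state at B3LYP-D3(BJ)/def2-SVP in the gas phase.

Next comes the geometry, bond by bond. Start at C5. The optimised structures have H6-C5 measuring 1.11 Å at the product end of the path and H6-C5 measuring 1.34 Å at the transition state. The forecast of 1.40 Å for H6-C5 is 0.06 Å longer than the calculated value and counts as a hit.

Then the hydroxyl side of partner A. Here the path has O3-H3 measuring 0.97 Å at the reactant end of the path and O3-H3 measuring 1.19 Å at the transition state. The forecast of 1.15 Å for O3-H3 is 0.04 Å shorter than the calculated value and counts as a hit.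

The two remaining bonds complete the set. At C6 there is H6-C6 measuring 1.11 Å at the reactant end of the path and H6-C6 measuring 1.35 Å at the transition state. At O1 there is H3-O1 measuring 1.19 Å and H3-O1 measuring 0.98 Å at the product end of the path.

Charges and bond orders come next. The charges are IAO charges and the bond orders are of Wiberg's kind, in the IAO basis, at B3LYP-D3(BJ)/def2-SVP. Partner A has given up 0.24 e of charge at the transition state, and partner B has taken up 0.24 e of charge at the transition state. One pair of atomic charges is -0.16 e on C6 at the reactant end of the path against 0.01 e on C6 at the transition state. The other pair is 0.34 e on C5 at the reactant end of the path against 0.21 e on C5 at the transition state.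

Now the bonds to hydrogen at the saddle point. Among the new ones, the bond order of H6-C5 at the transition state, 0.46, and that of H3-O1, 0.44, are about the same. Among the old ones, the bond order of H6-C6 at the transition state, 0.46, and that of O3-H3, 0.43, are about the same. The two carbon-oxygen bonds stand at a bond order of 1.35 for C6-O3 at the transition state and a bond order of 1.29 for C5-O1.

How far along is all this? The four forming and breaking bonds have made 52% of their change in bond order on average, with a synchronicity of 0.99 at the transition state. Along the path H3-O1 and H6-C5 change together. The blind forecast that the transition state would be central holds: the saddle point is central.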